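`C/C=C/C=C/CCCCCC[C:3](C(F)(F)F)=[O:6].[IrH+:7]<-1<-2<-3<-4<-5([O:5]CC[NH:4]5C)<-[cH]5[cH]1[cH]2[cH-]3[cH]54`

On both sides of the step, the diene chain and the trifluoromethyl group stay on C3, and the methyl group stays on N4. Ir7 keeps its carbon ring throughout, and it keeps both O5 and N4, which an ethylene bridge joins into a chelate ring with the metal. The whole step is `C/C=C/C=C/CCCCCC[C:3](C(F)(F)F)=[O:6].[IrH+:7]<-1<-2<-3<-4<-5([O:5]CC[NH:4]5C)<-[cH]5[cH]1[cH]2[cH-]3[cH]54>>C/C=C/C=C/CCCCCC[C@H:3](C(F)(F)F)[OH:6].[Ir+:7]<-1<-2<-3<-45([N:4](CC[O:5]5)C)<-[cH-]5[cH]1[cH]2[cH]3[cH]45`.

Arrows in the drawing mark ligand atoms that lend electrons to the metal, and arrows from neighbouring carbons stand for one side-on hold. The ligands on Ir7 at the start include cyclopentadienyl and an amino alkoxide, and the charges drawn on the metal and on its ring cancel, and the complex is neutral. Both energies and geometries are those of OrbMol v2, which is a neural network potential. The organic partner enters as a ketone, with C3 doubly bonded to O6, and it leaves as a secondary alcohol, with a defined configuration drawn at C3. At the start and at the end the two molecules form one complex. In kind, the step is a transfer of two hydrogens, one from iridium and one from nitrogen, to a carbonyl group. In the drawing C3-H7 and O6-H4 form while Ir7-H7 and N4-H4 break.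

The drawing leaves some matters open. Do the hydrogens travel in step, or does one run ahead? How far has the carbonyl bond stretched at the transition state? How do the bonds from Ir7 to its chelate answer as N4 gives up its hydrogen? What does the climb cost, and where does the energy of the step finish?

The bonds that break come first. Ir7-H7 is 1.59 Å in the starting form and 1.97 Å at the top of the barrier, and in the starting form N4-H4 is 1.02 Å, at the top of the barrier 1.10 Å. The bonds that form come next. At the top of the barrier C3-H7 is 1.22 Å, in the final form 1.10 Å, and in the final form O6-H4 is 0.98 Å. The hydride still bridges metal and carbon at the transition state, nearer to carbon, while the proton is on the move. At the top of the barrier the angle Ir7-H7-C3 comes to 151°, and the angle N4-H4-O6 measures 168° at the top of the barrier. The saddle-point length of O6-H4 is left out, as the method fixes it less well. The carbonyl bond comes after these. O6-C3 comes to 1.31 Å at the top of the barrier, against 1.20 Å in the starting form and 1.40 Å in the final form. The chelate completes the picture. Ir7-N4 runs from 2.14 Å in the starting form to 2.10 Å at the top of the barrier and to 1.95 Å in the final form, and Ir7-O5 comes to 1.99 Å at the top of the barrier, against 2.06 Å in the starting form and 1.96 Å in the final form.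

The energies come last. OrbMol v2 imitates ωB97M-V/def2-TZVPD, and a small network taught at this level on like steps corrected the electronic energies. The electronic energies hold no zero-point energy, while a hydrogen moves in this step. Barriers count from the first minimum, as gas-phase electronic energy. The step requires a climb of 14.4 kcal/mol to the saddle point. A single conformer and arrangement of the partners was followed, and a lower one is not ruled out. The step ends 1.6 kcal/mol below its start, and it leaves a return barrier of 16.0 kcal/mol.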